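Both reactions start from the same diene, `C/[CH:2]=[CH:1]/[CH:7]=[CH:9]/OC(C)=O`, which has an ester oxygen on C9 and a methyl group on C2. Its partner is `[CH2:3]=[CH:8]C=O` in the formyl member and `[CH2:3]=[CH:8]C(=O)C(F)(F)F` in the trifluoroacetyl member. In each partner, C8 and C3 share a double bond, C3 is a methylene end, and C8 carries the carbonyl group. C2-C8 and C9-C3 form, so a six-membered ring closes. C1-C7 rises to a double bond, while C2-C1, C7-C9 and C8-C3 drop to a single bond. The group that varies therefore stands on C8, an atom that gains a bond. The two members differ at the carbonyl carbon attached to C8, which bears a hydrogen in one and a trifluoromethyl group in the other.

The forecaster pictured the diene pushing electron density into the C8-C3 double bond, with the carbonyl pulling it out. It reasoned that a trifluoromethyl group would polarize the carbonyl strongly by induction. The forecaster expected the vacant orbital of the partner to lie much lower than with a simple formyl group. The gap to the filled orbital of the diene should then shrink, and the barrier should drop with it. The forecaster assumed that the group would bring no penalty to offset this gain. It expected the trifluoroacetyl member to have the lower barrier and guessed a figure for the gap.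

What follows is electronic energy at ωB97M-V/def2-TZVP on geometries from B3LYP-D3(BJ)/def2-SVP in the gas phase wherever nothing else is named, with each barrier counted from the separated molecules. On the order of the two barriers, the blind forecast that the trifluoroacetyl member would have the lower barrier holds: the barrier in electronic energy above the separated molecules at ωB97M-V/def2-TZVP//B3LYP-D3(BJ)/def2-SVP in the gas phase for the formyl member, 15.2 kcal/mol, is higher than that for the trifluoroacetyl member, 10.7 kcal/mol. The blind forecast of 3.0 kcal/mol for the gap by which the trifluoroacetyl member would lie below the other, both barriers taken in electronic energy above the separated molecules at ωB97M-V/def2-TZVP//B3LYP-D3(BJ)/def2-SVP in the gas phase, came out 1.5 kcal/mol too small, which counts as a hit. From one member to the other, the barrier in electronic energy above the separated molecules at ωB97M-V/def2-TZVP//B3LYP-D3(BJ)/def2-SVP in the gas phase of the trifluoroacetyl member lies 4.5 kcal/mol below that of the formyl member.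

The transition states come next, one bond at a time. The bond orders are of Wiberg's kind, in the IAO basis, at B3LYP-D3(BJ)/def2-SVP. The group that varies stands on C8. The bond to ask about now is C2-C8. The share of its change in bond order that C2-C8 has made at the transition state of the trifluoroacetyl member, 18%, is smaller than that at the transition state of the formyl member, 25%. The other forming bond is C9-C3. C9-C3 is further along than C2-C8 at the transition state of the formyl member, and C9-C3 is further along than C2-C8 at the transition state of the trifluoroacetyl member. Set side by side, the two members are about the same in the mean share of their change in bond order that the two forming bonds have made and the share of its change in bond order that C9-C3 has made, all at the transition state.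

How evenly do the two new bonds change? The synchronicity at the transition state of the trifluoroacetyl member, 0.53, is smaller than that at the transition state of the formyl member, 0.71. As for the place of the saddle point on the path, the transition state is early in both members. At the end of the step, with the ring closed, the reaction energy in electronic energy between the separate, relaxed molecules of the two sides at ωB97M-V/def2-TZVP//B3LYP-D3(BJ)/def2-SVP in the gas phase for the formyl member, -43.3 kcal/mol, is higher than that for the trifluoroacetyl member, -44.6 kcal/mol. For comparison, the barrier in electronic energy above the separated molecules at B3LYP-D3(BJ)/def2-SVP in the gas phase for the formyl member, 8.5 kcal/mol, is higher than that for the trifluoroacetyl member, 3.1 kcal/mol.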